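Note to self: start at the reactant end of the path, with every bond still as drawn on the left of `Fc1cc(F)cc([C@H:8]2O[CH2:5][CH:9]=[CH:7]2)c1>>Fc1cc(F)cc(-[c:8]2o[cH:5][cH:9][cH:7]2)c1.[H][H]`.

As drawn, from left to right, this step is a loss of dihydrogen from a five-membered ring (a 1,4-elimination across the ring).

The reactant is a five-membered ring of four carbons and one oxygen, with one carbon-carbon double bond in it and a benzene ring attached to one of the ring carbons. That benzene ring carries two fluorine atoms, each meta to the carbon that links it to the five-membered ring, which makes the substituent a difluorophenyl group.

Now the labels. C8 carries H8, the difluorophenyl group, the ring oxygen and C7. These are four different substituents, so C8 is a stereocentre as drawn. C5 is the ring's methylene carbon: it carries H5, a second hydrogen with no label, the ring oxygen and C9. C8 and C5 are therefore the two carbons bonded to the ring oxygen. C7 and C9 are the alkene carbons, each with one hydrogen, and C7 is bonded to C8 while C9 is bonded to C5. So each carbon that gives up a hydrogen has the oxygen on one side and an alkene carbon on the other.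

On the right stand two molecules: dihydrogen, made of H8 and H5, and a furan with the difluorophenyl group on C8. The oxygen still sits between C8 and C5. C8 now has no hydrogen and is no longer a stereocentre, and C5 keeps its unnamed hydrogen.

The bond changes, then. H8-H5 forms, and it is the one new bond. H8-C8 breaks and C5-H5 breaks. Inside the ring, C8-C7 rises to a double bond, C9-C5 rises to a double bond, and C7-C9 drops to a single bond. None of these six changes touches the benzene ring, its fluorine atoms or the two bonds to the ring oxygen, and the link from the benzene ring to C8 is a single bond on both sides as drawn.

Energies are electronic, at B3LYP-D3(BJ)/def2-SVP in the gas phase, counted from the minimum at the reactant end of the path; how far a bond has come means the share made of its change in Wiberg bond order between the path's two ends.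

48.7 kcal/mol is the barrier, +6.4 kcal/mol the reaction energy.

The saddle point has H8-H5 at 1.07 Å (bond order 0.40), H8-C8 at 1.52 Å (bond order 0.45) and C5-H5 at 1.46 Å (bond order 0.49).

On the mean the three forming and breaking bonds have come 46% of their way at the saddle point; the 128 steps of its class computed alike show a median of 47%, eight of ten between 45% and 55%: this step lies at the lower edge of that span, within a point of its end.

Halved at the median of their reaction energies, +10.1 kcal/mol, these steps show a median of 45% at the saddle points of the less uphill half and of 48% in the other half: in this class the bonds have come less far at the saddle points of the less uphill steps; this step is of the less uphill half.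

Three classes, computed alike and ordered by their median reaction energies, each with that median and, behind it, the median of how far the bonds have come at its saddle points: 145 steps of the kind a 1,3-dipolar cycloaddition of an azide to an alkyne: -66.6 kcal/mol, 22%; 68 steps of the kind a [2+2] cycloaddition of two ketenes to a cyclobutane-1,3-dione: -27.8 kcal/mol, 39%; this step's own class, 128 steps: +10.1 kcal/mol, 47%.

Eight of ten or more of the steps of this step's class keep within 8 points of its median; allow for as much on a next step of the class; less far the less uphill that next step is.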